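When people quote the barrier of this azide and alkyne step, which number do they mean?

Let us read the drawing before any energy comes in: `O=[N+]([O-])c1cccc([N:9]=[N+:5]=[N-:8])c1.FC(F)(F)C[C:2]#[CH:6]>>O=[N+]([O-])c1cccc(-[n:9]2[n:5][n:8][cH:6][c:2]2CC(F)(F)F)c1`. N9 of the azide is bonded to an aryl ring that also carries a nitro group. C2 of the alkyne carries a methylene group that leads on to a trifluoromethyl group, and C6 carries a hydrogen. The new bonds are N9-C2 and N8-C6. The product ring has five atoms, three nitrogens and two carbons, with the aryl group and the side chain on neighbouring atoms.

The step drawn here, read from left to right, is a 1,3-dipolar cycloaddition of an azide to an alkyne.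

The forecaster reasoned that the nitro group and the trifluoromethyl group would leave both partners electron-poor. It argued that neither frontier interaction should then be especially favourable. It expected a barrier close to that of a plain aryl azide with a plain alkyne. The forecaster expected a strongly exothermic step, since a carbon-carbon triple bond and the azide's cumulated pi system would give way to two new sigma bonds and a new ring. It thought the electron-withdrawing groups should change this only slightly.

Now we need a convention for the energies. The setting, unless another is named: electronic energy, ωB97M-V/def2-TZVP//B3LYP-D3(BJ)/def2-SVP, the gas phase, with a barrier measured from the separated molecules.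

For this saddle point the calculation arrives at a barrier that comes to 19.6 kcal/mol above the separated molecules, in electronic energy at ωB97M-V/def2-TZVP//B3LYP-D3(BJ)/def2-SVP in the gas phase. As for the climb itself, the blind forecast of 27.0 kcal/mol for the barrier in electronic energy above the separated molecules at ωB97M-V/def2-TZVP//B3LYP-D3(BJ)/def2-SVP in the gas phase was 7.4 kcal/mol too high.

Next, where does the count start? The two partners can also meet in a complex, a minimum at the reactant end of the path. Start the count there and the same saddle point carries a barrier that comes to 25.3 kcal/mol above the complex of the two partners, in electronic energy at ωB97M-V/def2-TZVP//B3LYP-D3(BJ)/def2-SVP in the gas phase. Counted from the complex of the two partners the barrier in electronic energy at B3LYP-D3(BJ)/def2-SVP in the gas phase is 7.7 kcal/mol higher than counted from the separated molecules. One caution: in a basis of this size each partner borrows the other's basis functions once the two are close, which lowers the complex and the transition state by a few kcal/mol against the separated molecules (basis-set superposition).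

Now keep the geometries as they are and change the method alone. With the saddle point and the minima on both sides kept as optimised at B3LYP-D3(BJ)/def2-SVP, the barrier in electronic energy above the separated molecules in the gas phase comes to 13.1 kcal/mol at B3LYP-D3(BJ)/def2-SVP, 11.3 kcal/mol at B3LYP-D3(BJ)/6-31G(d), 23.0 kcal/mol at M06-2X/def2-TZVP, 21.6 kcal/mol at ωB97X-D/def2-TZVP and 19.6 kcal/mol at ωB97M-V/def2-TZVP.

Each method can also be read as a shift against the one that made the geometries. With B3LYP-D3(BJ)/def2-SVP as the reference, B3LYP-D3(BJ)/6-31G(d)//B3LYP-D3(BJ)/def2-SVP gives a barrier, counted from the separated molecules, that is 1.8 kcal/mol lower, in electronic energy in the gas phase. On the same footing, with B3LYP-D3(BJ)/def2-SVP as the reference, M06-2X/def2-TZVP//B3LYP-D3(BJ)/def2-SVP gives a barrier, counted from the separated molecules, that is 9.9 kcal/mol higher, in electronic energy in the gas phase. Likewise, with B3LYP-D3(BJ)/def2-SVP as the reference, ωB97X-D/def2-TZVP//B3LYP-D3(BJ)/def2-SVP gives a barrier, counted from the separated molecules, that is 8.5 kcal/mol higher, in electronic energy in the gas phase.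

Last, let us see where the step leads. The path ends with a -64.9 kcal/mol reaction energy between the minima at the two ends of the path, in electronic energy at ωB97M-V/def2-TZVP//B3LYP-D3(BJ)/def2-SVP in the gas phase. The geometry's own method gives a -62.9 kcal/mol reaction energy between the minima at the two ends of the path, in electronic energy at B3LYP-D3(BJ)/def2-SVP in the gas phase. The free molecules show a -70.8 kcal/mol reaction energy between the separate, relaxed molecules of the two sides, in electronic energy at ωB97M-V/def2-TZVP//B3LYP-D3(BJ)/def2-SVP in the gas phase. The blind forecast of -61.0 kcal/mol for the reaction energy in electronic energy between the separate, relaxed molecules of the two sides at ωB97M-V/def2-TZVP//B3LYP-D3(BJ)/def2-SVP in the gas phase was 9.8 kcal/mol too high.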